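`CC(=O)[C:6]#[N+:1][O-:8].CN(C)C(=O)[C:5]#[CH:2]`

An acetyl group sits on C6, the carbon end of the nitrile oxide unit C6, N1, O8. A dimethylamide group sits, through its carbonyl carbon, on C5 of the alkyne, and C2, the other alkyne carbon, carries one hydrogen. The step as drawn is `CC(=O)[C:6]#[N+:1][O-:8].CN(C)C(=O)[C:5]#[CH:2]>>CC(=O)[c:6]1[n:1][o:8][cH:2][c:5]1C(=O)N(C)C`.

As drawn, from left to right, this step is a 1,3-dipolar cycloaddition of a nitrile oxide to an alkyne.

What are the two molecules on the left? In `CC(=O)[C:6]#[N+:1][O-:8]`, N1 is triply bonded to C6 and bears a positive formal charge, while O8 bears a negative one. In `[CH:2]#[C:5]C(=O)N(C)C`, C5 and C2 share a triple bond at the end of the chain.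

What stands on the right? `CC(=O)[c:6]1[n:1][o:8][cH:2][c:5]1C(=O)N(C)C` is one neutral molecule with a five-membered ring of C6, N1, O8, C2 and C5, in which oxygen and nitrogen are neighbours. The two substituted ring carbons, C6 and C5, are neighbours as well, and C2 stands between C5 and O8.

Which bonds are new? C6-C5 forms between the two substituted carbons, and O8-C2 forms to close the ring.

Which bonds are gone? The drawing has no bond that breaks outright. C6-N1 drops to a double bond, and C5-C2 drops to a double bond. The formal charges on N1 and O8 are gone as well.

Electronic energies in the gas phase are used throughout; a reaction energy is the difference between the separate, relaxed molecules of the two sides; the geometries come from B3LYP-D3(BJ)/def2-SVP and stay the same at both levels.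

This step's reaction energy reads -76.5 kcal/mol at B3LYP/def2-SVP and -84.1 kcal/mol at B3LYP-D3(BJ)/def2-SVP; the shift is -7.6 kcal/mol.

Among the 231 steps counted for this class, the median shift is -7.0 kcal/mol, with eight of ten between -8.5 kcal/mol and -5.4 kcal/mol; this step, one of those counted, lies inside that span.

For a further step in this class, the estimate of the reaction energy at B3LYP-D3(BJ)/def2-SVP is the value at B3LYP/def2-SVP less 7.0 kcal/mol; 1.6 kcal/mol is the margin, as far as that span reaches from the median; it is the shift's spread that the margin measures: how near either level comes to the true value is another matter.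

This step by the rule: -76.5 kcal/mol less 7.0 kcal/mol comes to -83.5 kcal/mol; the value computed at B3LYP-D3(BJ)/def2-SVP is -84.1 kcal/mol; the difference, 0.6 kcal/mol, is inside the margin.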